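`O=C1CC[N+:8](=[CH2:7])[N-:3]1.C[C:9](CO)=[CH2:2]>>C[C@:9]1(CO)[CH2:7][N:8]2CCC(=O)[N:3]2[CH2:2]1`

`O=C1CC[N+:8](=[CH2:7])[N-:3]1.CO[C:9](C)=[CH2:2]>>CO[C@:9]1(C)[CH2:7][N:8]2CCC(=O)[N:3]2[CH2:2]1`

The two reactions drawn here belong to one class: read from left to right, each is a 1,3-dipolar cycloaddition of an azomethine imine to an alkene.

Same in both: the azomethine imine and the skeleton of the alkene. The azomethine imine is a five-membered ring of a carbonyl carbon, two methylene carbons and two adjacent nitrogens. N8 carries the positive charge and, double-bonded outside the ring, the methylene carbon C7; N3 carries the negative charge and sits on the carbonyl carbon. Each alkene is a terminal methylene, C2, double-bonded to C9, and C9 carries a methyl group. Two bonds form in each reaction: C7-C9 and N3-C2. C7-N8 drops to a single bond, C9-C2 drops to a single bond, and no bond breaks as drawn. Now the one difference, on C9 itself: the hydroxymethyl member has a hydroxymethyl group there, attached through carbon, and the methoxy member has a methoxy group, attached through oxygen. So the changed group stands directly on an atom that gains a bond. Each product is neutral, with two five-membered rings sharing the nitrogen-nitrogen bond. The new ring runs N8, C7, C9, C2, N3, and C9 keeps its methyl and the changed group as a stereocentre, drawn with one configuration.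

No structure is optimised anew for the other kind of energy: geometries and harmonic frequencies are those of B3LYP-D3(BJ)/def2-SVP; which barrier is the lower is said only for gaps over 1.0 kcal/mol; a barrier means, for both members, the height above the separated molecules; the level B3LYP-D3(BJ)/def2-SVP and the gas phase apply to every barrier here; zero-point-corrected means that the zero-point energy of the harmonic vibrations is added to the electronic energy.

The hydroxymethyl member's barrier stands at 7.9 kcal/mol and the methoxy member's at 14.5 kcal/mol in electronic energy; between the two lies a gap of 6.6 kcal/mol, the hydroxymethyl member being the lower.

The hydroxymethyl member comes to a barrier of 9.5 kcal/mol in the zero-point-corrected energy, the methoxy member to one of 15.9 kcal/mol: the two lie 6.4 kcal/mol apart, and the hydroxymethyl member has the lower barrier.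

The hydroxymethyl member's barrier moves by +1.6 kcal/mol from electronic energy to the zero-point-corrected energy, the methoxy member's by +1.4 kcal/mol; the methoxy member's barrier less the hydroxymethyl member's makes a gap of +6.6 kcal/mol before the change and of +6.4 kcal/mol after, a move of 0.2 kcal/mol.

For the 105 pairs counted in this class, which 134 reactions make up, by size, the median move is 1.6 kcal/mol for a barrier and 0.2 kcal/mol for a gap, and eight gaps of ten move by 0.5 kcal/mol or less; where the gap is called in electronic energy, in 79 pairs, the order holds in the zero-point-corrected energy in 79, turns in none and is too close to call in none; the class's count takes in this pair too.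

When a further pair of the class is taken up, what the gap is in electronic energy serves as the estimate in the zero-point-corrected energy, and eight of ten stay within 0.5 kcal/mol of that; a barrier by itself moves by 1.6 kcal/mol in the median, at least twice as far as a gap (0.2 kcal/mol); these numbers are on the change of the kind of energy alone, not on how true the harmonic treatment is.

The gap of this pair moves by 0.2 kcal/mol, which lies within the 0.5 kcal/mol that covers eight cases of ten; and the order stands: the lower barrier is the hydroxymethyl member's in electronic energy and in the zero-point-corrected energy.

How often such an estimate holds was counted on some computed cases of the class; for further cases it may hold less often.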